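Take the bonds that have to be made and broken, and read them off the reaction as drawn: `CC(C)(C)[C@@H:4]([CH:2]=[CH2:1])[O:8][C:9](C(F)(F)F)=[NH:7]>>CC(C)(C)/[CH:4]=[CH:2]/[CH2:1][NH:7][C:9](C(F)(F)F)=[O:8]`. N7-C1 forms and O8-C4 breaks. The step drawn here, read from left to right, is a [3,3]-sigmatropic rearrangement of an allylic imidate to an amide (the Overman type).

What are you looking at in the reactant? It is an open chain with one stereocentre, C4. That carbon bears a hydrogen, a tert-butyl group, the alkene carbon C2 and the oxygen O8. C2 carries one hydrogen and is double-bonded to C1, a methylene end with two hydrogens. O8 links C4 to C9. C9 bears a trifluoromethyl group and a double bond to N7, and N7 carries one hydrogen.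

Now walk along the chain from one end of the new bond to the other: N7, C9, O8, C4, C2, C1. That makes six atoms, and they are the reacting atoms. What happens to the bonds between them? C9-O8 rises to a double bond, and N7-C9 drops to a single bond. On the carbon side, C4-C2 rises to a double bond, and C2-C1 drops to a single bond. At the saddle point the reacting atoms form a ring of six atoms, a chair.

What is new in the product? You now have an amide, with N7 bonded to C1 and to C9, and C9 double-bonded to O8. You also have a new alkene between C4 and C2, drawn E, with the tert-butyl group on C4 and the methylene C1 on C2. C4 is no longer a stereocentre.

The geometries come from B3LYP-D3(BJ)/def2-SVP; the barriers, electronic energies in the gas phase, count from the reactant at its lowest located minimum. At M06-2X/def2-TZVP this step's barrier is 36.4 kcal/mol, at ωB97M-V/def2-TZVP 34.7 kcal/mol: a move by -1.7 kcal/mol. The 85 steps of its class computed alike show -2.1 kcal/mol in the median for that change, eight of ten between -3.0 kcal/mol and -1.4 kcal/mol: this step lies inside that span. What to allow for on a next step of this class computed alike: 0.9 kcal/mol around the barrier at M06-2X/def2-TZVP with the class's median added, as in eight of ten or more of these steps. This step's own sum, 34.3 kcal/mol, misses its barrier at ωB97M-V/def2-TZVP by 0.4 kcal/mol: within the allowance; with nothing added the two barriers lie 1.7 kcal/mol apart; this step is one of the 85 steps counted.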